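Bonds to track in `C[C:10]1=[CH:9][CH2:1][S:3](=O)(=O)[CH2:4][CH:7]=[C:5]1c1cccc(F)c1>>C/[C:10]([CH:9]=[CH2:1])=[C:5](\c1cccc(F)c1)[CH:7]=[CH2:4].O=[S:3]=O`: C1-S3 and C4-S3 break, and no pair of atoms that starts apart ends up bonded.

The step drawn here, read from left to right, is a cheletropic loss of sulfur dioxide from a 2,7-dihydrothiepine 1,1-dioxide to a hexa-1,3,5-triene whose middle double bond is cis along the chain.

In the triene that forms, the chain runs cis through the middle double bond, so the two other groups on that bond, one of them a methyl group, stand cis to each other; whether the bond is labelled E or Z depends only on the priority ranks of its groups.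

The reactant `C[C:10]1=[CH:9][CH2:1][S:3](=O)(=O)[CH2:4][CH:7]=[C:5]1c1cccc(F)c1` is a seven-membered ring; going round from sulfur, it runs S3, C1, C9, C10, C5, C7, C4 and back to S3. S3 bears two oxygens, each double-bonded to it, and its only other neighbours are C1 and C4, so the ring opens on both sides of the sulfur. C1 and C4 are methylene carbons with two hydrogens each. C9 and C7 carry one hydrogen each. C10 carries the methyl group, and C5 carries a phenyl ring with fluorine meta to the link. The two ring double bonds are C9-C10 and C5-C7, joined through the single bond C10-C5. All the species are drawn without formal charges.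

S3 leaves with both its oxygens as `O=S=O`. In the open chain `[CH2:1]=[CH:9]/[C:10](C)=[C:5](\[CH:7]=[CH2:4])c1cccc(F)c1`, C1-C9, C7-C4 and C10-C5 each rise to a double bond, while C9-C10 and C5-C7 each drop to a single bond. C1 and C4 are now methylene ends of the chain, each bonded to one carbon only.

Counted from the reactant at its lowest located minimum: electronic energies, gas phase, geometries from B3LYP-D3(BJ)/def2-SVP throughout.

This step's barrier is 21.5 kcal/mol at B3LYP/def2-SVP and 23.1 kcal/mol at B3LYP-D3(BJ)/def2-SVP: it moves by +1.6 kcal/mol.

Over 137 steps of the class, computed alike, that change has a median of +1.6 kcal/mol; its middle eight tenths run from +0.9 kcal/mol to +1.8 kcal/mol: this step lies inside that span.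

The barrier at B3LYP-D3(BJ)/def2-SVP of a next step computed alike is estimated by its barrier at B3LYP/def2-SVP with the class's median added, give or take 0.7 kcal/mol: the sum lay that near in eight of ten or more of the steps counted.

With no median added, this step's two barriers, 21.5 kcal/mol and 23.1 kcal/mol, are 1.6 kcal/mol apart; adding the median gives 23.1 kcal/mol and leaves 0.0 kcal/mol: within the allowance.

The 137 steps counted include this step. On the same geometries the more reliable ωB97M-V/def2-TZVP gives this step a barrier of 40.0 kcal/mol.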